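`COC(=O)[C:1]1=[C:9](C(C)=O)[C@H:7]2[CH:2]=[CH:4][C@@H:11]1[CH2:3][CH2:5]2`

Two bonds have to break here, C7-C5 and C11-C3, and the reaction as drawn is `COC(=O)[C:1]1=[C:9](C(C)=O)[C@H:7]2[CH:2]=[CH:4][C@@H:11]1[CH2:3][CH2:5]2>>COC(=O)[c:1]1[c:9](C(C)=O)[cH:7][cH:2][cH:4][cH:11]1.[CH2:3]=[CH2:5]`. As drawn, from left to right, this step is a retro-Diels-Alder loss of an alkene from a bicyclooctadiene to an arene.

On the left stands a single molecule, `COC(=O)[C:1]1=[C:9](C(C)=O)[C@H:7]2[CH:2]=[CH:4][C@@H:11]1[CH2:3][CH2:5]2`. It is a bicyclic diene with two bridgehead carbons, C7 and C11, each carrying one hydrogen. Three two-carbon bridges run between these two atoms. The first bridge is made of C9 and C1, joined by a double bond, with C9 bound to C7 and C1 bound to C11. C1 carries a methyl ester group and C9 carries an acetyl group. The second bridge is made of C2 and C4, also joined by a double bond, with one hydrogen on each carbon, C2 bound to C7 and C4 bound to C11. The third bridge is saturated: two methylene carbons, with C5 on C7 and C3 on C11.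

On the right stand two molecules. One is the arene `COC(=O)[c:1]1[cH:11][cH:4][cH:2][cH:7][c:9]1C(C)=O`, whose benzene ring is made of C1, C9, C7, C2, C4 and C11. The other is ethene, `[CH2:3]=[CH2:5]`, made of C3 and C5. No new bond joins atoms that were apart on the left. C3-C5 rises to a double bond. C7-C9, C7-C2, C1-C11 and C11-C4, drawn single on the left, gain double-bond character in the benzene ring. C9-C1 and C4-C2, drawn double on the left, are ring bonds of the benzene on the right.

Only the level of the energy changes: the geometries are those of B3LYP-D3(BJ)/def2-SVP; the energies are electronic, in the gas phase; reaction energies are differences between the separate, relaxed molecules of the two sides. This step's reaction energy is 2.3 kcal/mol at B3LYP-D3(BJ)/def2-SVP and 4.9 kcal/mol at ωB97M-V/def2-TZVP, a shift of +2.6 kcal/mol. Within the class, over 149 counted steps, shifts run from +2.4 kcal/mol to +5.3 kcal/mol in eight cases of ten, with a median of +3.6 kcal/mol; this step is among those counted and lies inside that span. Given a further step of the class, the class's rule gives its reaction energy at ωB97M-V/def2-TZVP as the one at B3LYP-D3(BJ)/def2-SVP plus 3.6 kcal/mol; the margin is 1.7 kcal/mol (how far the span above reaches from its median); that margin is on the change of level alone. On this step: 2.3 kcal/mol plus 3.6 kcal/mol gives 5.9 kcal/mol; the value computed at ωB97M-V/def2-TZVP is 4.9 kcal/mol, a gap of 1.0 kcal/mol, inside the margin.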